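Which bonds have to be made and broken in `Cl[C:10]1=[CH:7][CH:5]=[CH:11][CH2:6][CH2:8]1.N#C/[CH:12]=[CH:9]/C#N>>Cl[c:10]1[cH:7][cH:5][cH:11][cH:6][cH:8]1.N#C[CH2:12][CH2:9]C#N`?

H6-C12 and H8-C9 have to be made, and H6-C6 and C8-H8 have to be broken. The step drawn here, read from left to right, is a transfer of two hydrogens from a dihydroarene to an alkene, drawn as one step. Take the molecule that gives up the hydrogens first, `Cl[C:10]1=[CH:7][CH:5]=[CH:11][CH2:6][CH2:8]1`: it is a chlorinated cyclohexadiene, a six-membered ring with two double bonds joined by one single bond. C6 and C8 are bonded to each other, and each of them carries two hydrogens. C8 is also bonded to C10, which bears the chlorine, and C6 is also bonded to C11. Now the alkene, `N#C/[CH:12]=[CH:9]/C#N`, which is fumaronitrile: C12 and C9 share a double bond, and each carries one cyano group and one hydrogen, with the cyano groups trans as drawn. H6 passes from C6 to C12, and H8 passes from C8 to C9. C12-C9 drops to a single bond, and the product is succinonitrile, `N#C[CH2:12][CH2:9]C#N`, with two hydrogens and one cyano group on each of C12 and C9. The ring product is chlorobenzene, `Cl[c:10]1[cH:7][cH:5][cH:11][cH:6][cH:8]1`. C6-C8, drawn single in the diene, gains double-bond character in the benzene ring, and C6-C11, C8-C10 and C7-C5 do likewise. C10-C7 and C5-C11, drawn double in the diene, are bonds of that benzene ring.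

Reaction energies are differences between the separate, relaxed molecules of the two sides; all energies are electronic energies in the gas phase; one set of geometries, optimised at B3LYP-D3(BJ)/def2-SVP, serves both levels. From M06-2X/def2-TZVP to ωB97M-V/def2-TZVP this step's reaction energy goes from -38.2 kcal/mol to -37.8 kcal/mol; that is a shift of +0.4 kcal/mol. In this class, with 42 steps counted, the median shift is +0.6 kcal/mol, with eight of ten between +0.4 kcal/mol and +0.8 kcal/mol; this step is among those counted and lies at the lower end of that span. As to a further step of the class, add 0.6 kcal/mol to its reaction energy at M06-2X/def2-TZVP to estimate the one at ωB97M-V/def2-TZVP, allowing 0.2 kcal/mol, that span's farthest reach from its median; it is the shift's spread that the margin measures: how near either level comes to the true value is another matter. On this step: -38.2 kcal/mol plus 0.6 kcal/mol gives -37.6 kcal/mol; the value computed at ωB97M-V/def2-TZVP is -37.8 kcal/mol, 0.2 kcal/mol away, inside the margin.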